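Start with the groups that sit on the reacting atoms in the reaction as drawn: `CO[B:6](OC)[CH2:4]/[CH:2]=[CH:1]/Cl.c1csc([CH:5]=[O:7])c1>>CO[B:6](OC)[O:7][C@H:5](c1cccs1)[C@H:1](Cl)[CH:2]=[CH2:4]`. The step drawn here, read from left to right, is an allylboration of an aldehyde. What do you see on the left? The boronic ester carries two methoxy groups on its boron, B6, and the third bond from B6 goes to the methylene carbon C4. C4 is joined to C2, and C2 is double-bonded to C1, which bears a chlorine atom and one hydrogen. Its partner is an aldehyde on thiophene, a five-membered ring with one sulfur atom. The ring carbon next to the sulfur carries the aldehyde carbon C5, which has one hydrogen and a double bond to the oxygen O7. Which bonds must change? Two bonds form: C1-C5, between the chlorine-bearing carbon and the aldehyde carbon, and B6-O7, between boron and the aldehyde oxygen. One bond breaks: C4-B6. C1-C2 drops to a single bond, C2-C4 rises to a double bond, and O7-C5 drops to a single bond. At the saddle point the reacting atoms form a ring of six atoms, in a chair shape. And what is new in the product? B6 now bears three oxygen atoms. C5 and C1 are neighbouring stereocentres: C5 with the thiophene ring and O7, C1 with the chlorine and a vinyl group that ends in C4. Both barriers are electronic energies in the gas phase, counted from the separated molecules, on geometries from B3LYP-D3(BJ)/def2-SVP. This step's barrier is 2.6 kcal/mol at B3LYP-D3(BJ)/def2-SVP and 10.6 kcal/mol at B3LYP-D3(BJ)/def2-TZVP: it moves by +8.0 kcal/mol. The 56 steps of its class computed alike show +6.6 kcal/mol in the median for that change, eight of ten between +5.6 kcal/mol and +8.1 kcal/mol: this step lies inside that span. Add the class's median to a barrier at B3LYP-D3(BJ)/def2-SVP: in eight of ten or more of these steps the sum lay within 1.5 kcal/mol of the barrier at B3LYP-D3(BJ)/def2-TZVP; on a next step of the class allow for as much. Left as it stands, this step's 2.6 kcal/mol at B3LYP-D3(BJ)/def2-SVP lies 8.0 kcal/mol from its barrier at B3LYP-D3(BJ)/def2-TZVP; once the median is added the distance is 1.4 kcal/mol (the sum: 9.2 kcal/mol): within the allowance. This step is itself among the 56 steps counted.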